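Start with what the structures themselves show: `CC(C)c1ccc[c:3]([C:5](=O)[N:6]=[N+:8]=[N-:4])c1>>CC(C)c1ccc[c:3]([N:6]=[C:5]=O)c1.[N:8]#[N:4]`. C5 carries the carbonyl oxygen and is bonded to the ring carbon C3 on one side and to N6 on the other. N6 heads the azide chain N6, N8, N4, and an isopropyl group sits on the ring, meta to C3. On the right-hand side C3 is bonded to N6, C5-N6 rises to a double bond, and N8 and N4 leave as dinitrogen. So C3-N6 forms, while C3-C5 and N6-N8 break.

The step drawn here, read from left to right, is a Curtius rearrangement.

What could be said of the height from the drawing alone? The forecaster pictured dinitrogen leaving and C3 moving from C5 to N6 in a single transition state. It reasoned that the barrier would be set mainly by the cost of weakening N6-N8 while C3-C5 was only partly transferred. The forecaster thought that the meta isopropyl group would make the ring slightly more willing to migrate. It expected the reaction to release energy, since the triple bond of dinitrogen and the cumulated isocyanate should more than pay for the broken bonds.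

A height needs a convention, and here the level is ωB97M-V/def2-TZVP//B3LYP-D3(BJ)/def2-SVP in the gas phase and the energies are given in electronic energy, unless something else is named; a barrier is counted from the reactant at its lowest located minimum. How high, then, is the saddle point? The calculation places it at a barrier of 31.9 kcal/mol in electronic energy above the reactant at its lowest located minimum at ωB97M-V/def2-TZVP//B3LYP-D3(BJ)/def2-SVP in the gas phase. The blind forecast of 27.0 kcal/mol for the barrier in electronic energy above the reactant at its lowest located minimum at ωB97M-V/def2-TZVP//B3LYP-D3(BJ)/def2-SVP in the gas phase came out 4.9 kcal/mol too low.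

Is that bare electronic figure the only barrier worth quoting? One step along stands a barrier of 28.7 kcal/mol in electronic energy with zero-point energy above the reactant at its lowest located minimum at ωB97M-V/def2-TZVP//B3LYP-D3(BJ)/def2-SVP in the gas phase. Then comes a barrier of 29.3 kcal/mol in enthalpy above the reactant at its lowest located minimum at ωB97M-V/def2-TZVP//B3LYP-D3(BJ)/def2-SVP in the gas phase. What enters the rate of a step is the height of the saddle point over the reactant once the thermal motion of both is counted. For this step the saddle point lies at a barrier of 26.8 kcal/mol in free energy (harmonic, 1 atm) above the reactant at its lowest located minimum at ωB97M-V/def2-TZVP//B3LYP-D3(BJ)/def2-SVP in the gas phase. A treatment of the low modes brings a barrier of 27.6 kcal/mol in free energy (low modes after Grimme, 1 atm) above the reactant at its lowest located minimum at ωB97M-V/def2-TZVP//B3LYP-D3(BJ)/def2-SVP in the gas phase. A change of standard state gives a barrier of 26.8 kcal/mol in free energy (harmonic, 1 M) above the reactant at its lowest located minimum at ωB97M-V/def2-TZVP//B3LYP-D3(BJ)/def2-SVP in the gas phase and, with those low modes, a barrier of 27.6 kcal/mol in free energy (low modes after Grimme, 1 M) above the reactant at its lowest located minimum at ωB97M-V/def2-TZVP//B3LYP-D3(BJ)/def2-SVP in the gas phase.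

Does the figure depend on the method applied to fixed geometries? That has to be checked directly: with the saddle point and the minima on both sides kept as optimised at B3LYP-D3(BJ)/def2-SVP, the barrier in electronic energy above the reactant at its lowest located minimum in the gas phase comes to 41.0 kcal/mol at B3LYP-D3(BJ)/def2-SVP, 37.7 kcal/mol at M06-2X/6-31G(d), 35.7 kcal/mol at ωB97X-D/6-311+G(d,p), 43.3 kcal/mol at ωB97X-D/def2-SVP and 31.9 kcal/mol at ωB97M-V/def2-TZVP. Set against the level of the geometry, going from B3LYP-D3(BJ)/def2-SVP to M06-2X/6-31G(d)//B3LYP-D3(BJ)/def2-SVP, in electronic energy in the gas phase, lowers the barrier, counted from the reactant at its lowest located minimum, by 3.2 kcal/mol. In the same comparison, going from B3LYP-D3(BJ)/def2-SVP to ωB97X-D/6-311+G(d,p)//B3LYP-D3(BJ)/def2-SVP, in electronic energy in the gas phase, lowers the barrier, counted from the reactant at its lowest located minimum, by 5.3 kcal/mol. The remaining comparison is this one: going from B3LYP-D3(BJ)/def2-SVP to ωB97X-D/def2-SVP//B3LYP-D3(BJ)/def2-SVP, in electronic energy in the gas phase, raises the barrier, counted from the reactant at its lowest located minimum, by 2.4 kcal/mol.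

What does a surrounding continuum do to the saddle point? For acetonitrile, going from the gas phase to a conductor-like polarizable continuum model of acetonitrile at B3LYP-D3(BJ)/def2-SVP, in electronic energy, lowers the barrier, counted from the reactant at its lowest located minimum, by 2.5 kcal/mol, and going from the gas phase to the SMD (solvation model based on density) continuum model of acetonitrile at B3LYP-D3(BJ)/def2-SVP, in electronic energy, lowers the barrier, counted from the reactant at its lowest located minimum, by 2.0 kcal/mol. For toluene, going from the gas phase to a conductor-like polarizable continuum model of toluene at B3LYP-D3(BJ)/def2-SVP, in electronic energy, lowers the barrier, counted from the reactant at its lowest located minimum, by 1.4 kcal/mol, and going from the gas phase to the SMD (solvation model based on density) continuum model of toluene at B3LYP-D3(BJ)/def2-SVP, in electronic energy, moves the barrier, counted from the reactant at its lowest located minimum, by 0.7 kcal/mol, which counts as about the same.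

Where does the step lead? The path ends with a reaction energy in electronic energy between the minima at the two ends of the path at ωB97M-V/def2-TZVP//B3LYP-D3(BJ)/def2-SVP in the gas phase that comes to -54.9 kcal/mol. Beside it stands a reaction energy in electronic energy between the minima at the two ends of the path at B3LYP-D3(BJ)/def2-SVP in the gas phase that comes to -46.9 kcal/mol. Next stands a reaction energy in electronic energy between the separate, relaxed molecules of the two sides at ωB97M-V/def2-TZVP//B3LYP-D3(BJ)/def2-SVP in the gas phase that comes to -52.9 kcal/mol. The blind forecast of -45.0 kcal/mol for the reaction energy in electronic energy between the separate, relaxed molecules of the two sides at ωB97M-V/def2-TZVP//B3LYP-D3(BJ)/def2-SVP in the gas phase came out 7.9 kcal/mol too high.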